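Start with what sits at the reacting atoms in `CO[C:3](CCC/[CH:2]=[CH:9]/[CH:4]=[CH2:6])=[CH2:7]>>CO[C@@:3]12CCC[C@@H:2]1[CH:9]=[CH:4][CH2:6][CH2:7]2`. As drawn, from left to right, this step is an intramolecular Diels-Alder reaction. The reactant is one open chain with two unsaturated ends. At one end stands the diene, four carbons in a row: C2, C9, C4 and C6, with double bonds at C9-C2 and C6-C4, joined through the single bond C4-C9. C6 is a bare terminal methylene. C9 and C4 each bear one hydrogen. C2 bears one hydrogen and the tether, and its double bond is drawn trans. At the other end stands the alkene C7-C3. C7 is a second terminal methylene. C3 has no hydrogen: it bears the methoxy group, attached through oxygen, and the tether. That tether is three methylene groups in a row, running from C3 to C2, and it links the two unsaturated parts at one carbon each.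

Two bonds form. C6-C7 joins the two terminal methylene carbons, and C2-C3 joins the two carbons that carry the tether. C7-C3 drops to a single bond, C9-C2 drops to a single bond, and C6-C4 drops to a single bond. C4-C9 rises to a double bond. New in the product are a six-membered ring and a five-membered ring, fused along C2-C3, with the methoxy group on the fusion carbon C3 and one hydrogen on the fusion carbon C2.

B3LYP-D3(BJ)/def2-SVP, gas phase, for energies, geometries and harmonic frequencies alike; in this class one molecule passes through the saddle point, and both barriers count from the reactant at its lowest located minimum. Vibrations keep half a quantum each even at absolute zero: the zero-point energy; its change on the way to the saddle point goes into the barrier. This reaction's barrier: 26.8 kcal/mol in electronic energy, 27.2 kcal/mol with zero-point energy; the correction is +0.4 kcal/mol. 338 reactions counted for the class: a median correction of +0.8 kcal/mol, four in five between +0.4 kcal/mol and +1.1 kcal/mol. For a further reaction of the class: its electronic barrier plus 0.8 kcal/mol, margin 0.4 kcal/mol: enough in at least four of five counted reactions. Here: 27.6 kcal/mol by the sum, 27.2 kcal/mol by the calculation: 0.4 kcal/mol apart, inside the margin.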